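`CC(=O)OCc1cc[c:3]([O:9][C:1](C)=[S:8])cc1`

What do I quote as "the barrier" of this step, and is it one number?

Start with the bonds that have to change: C3-S8 forms and C3-O9 breaks, in `CC(=O)OCc1cc[c:3]([O:9][C:1](C)=[S:8])cc1>>CC(=O)OCc1cc[c:3]([S:8][C:1](C)=[O:9])cc1`. Read the two sides slowly. On the left, the ring carbon C3 carries O9, O9 is joined to C1, and C1 carries S8 through a double bond. On the right, C3 carries S8, S8 is joined to C1, and C1 carries O9 through a double bond. C1-S8 drops to a single bond, and O9-C1 rises to a double bond. C1 stays bonded to both O9 and S8, and the other substituent on the ring is the same on both sides.

The step drawn here, read from left to right, is a 1,3 shift of an aryl group from oxygen to sulfur in O-aryl thiono compounds.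

Two questions are open. How high is the saddle point between these two structures? And once a number stands, what kind of energy is it, and where does its count begin?

Unless the sentence names something else, read every energy as electronic energy at ωB97M-V/def2-TZVP on geometries from B3LYP-D3(BJ)/def2-SVP in the gas phase and every barrier as measured from the reactant at its lowest located minimum.

Take the bare electronic energy as the bottom rung of the ladder: the step has a barrier that comes to 43.5 kcal/mol above the reactant at its lowest located minimum, in electronic energy at ωB97M-V/def2-TZVP//B3LYP-D3(BJ)/def2-SVP in the gas phase. Now climb one rung at a time. The next rung brings a barrier that comes to 41.8 kcal/mol above the reactant at its lowest located minimum, in electronic energy with zero-point energy at ωB97M-V/def2-TZVP//B3LYP-D3(BJ)/def2-SVP in the gas phase. Enthalpy is the rung above, with a barrier that comes to 41.8 kcal/mol above the reactant at its lowest located minimum, in enthalpy at ωB97M-V/def2-TZVP//B3LYP-D3(BJ)/def2-SVP in the gas phase.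

The free energy of activation is the difference in Gibbs free energy between the saddle point and the reactant, the quantity that enters the rate constant of a step.

In its harmonic form, the calculation assigns this step a barrier that comes to 42.3 kcal/mol above the reactant at its lowest located minimum, in free energy (harmonic, 1 atm) at ωB97M-V/def2-TZVP//B3LYP-D3(BJ)/def2-SVP in the gas phase. What happens when the low modes get their own treatment? The step then has a barrier that comes to 42.0 kcal/mol above the reactant at its lowest located minimum, in free energy (low modes after Grimme, 1 atm) at ωB97M-V/def2-TZVP//B3LYP-D3(BJ)/def2-SVP in the gas phase.

The standard state is the last rung. Written for the molar standard state, the harmonic treatment brings a barrier that comes to 42.3 kcal/mol above the reactant at its lowest located minimum, in free energy (harmonic, 1 M) at ωB97M-V/def2-TZVP//B3LYP-D3(BJ)/def2-SVP in the gas phase. The treatment of the low modes, on the same standard state, brings a barrier that comes to 42.0 kcal/mol above the reactant at its lowest located minimum, in free energy (low modes after Grimme, 1 M) at ωB97M-V/def2-TZVP//B3LYP-D3(BJ)/def2-SVP in the gas phase.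

Next, look at where the count begins. The minimum at the reactant end of the path is a starting point of its own, and from there the step has a barrier that comes to 43.5 kcal/mol above the minimum at the reactant end of the path, in electronic energy at ωB97M-V/def2-TZVP//B3LYP-D3(BJ)/def2-SVP in the gas phase.

Where does the step lead, once O9 and S8 have traded places?

The path has a -11.9 kcal/mol reaction energy between the minima at the two ends of the path, in electronic energy at ωB97M-V/def2-TZVP//B3LYP-D3(BJ)/def2-SVP in the gas phase.

The path also has a -10.9 kcal/mol reaction energy between the minima at the two ends of the path, in electronic energy at B3LYP-D3(BJ)/def2-SVP in the gas phase.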